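In `C=[C:6]1[O:4][C:9](=O)[C@@:5]1(C)c1ccccn1` the ring runs through C6, O4, C9 and C5. C6 carries a methylene end, C9 a carbonyl oxygen, and C5 a methyl group and a 2-pyridyl ring, attached through the ring carbon next to the nitrogen. `C=[C:6]1[O:4][C:9](=O)[C@@:5]1(C)c1ccncc1` has the same ring and the same methyl group on C5, and the one change lies in the pyridyl group: in this 4-pyridyl member the nitrogen stands opposite the ring carbon attached to C5.

The step as drawn for the 2-pyridyl member is `C=[C:6]1[O:4][C:9](=O)[C@@:5]1(C)c1ccccn1>>C=[C:6]=[C:5](C)c1ccccn1.O=[C:9]=[O:4]`, and the 4-pyridyl member has the same scheme. C5-C9 breaks and O4-C6 breaks. C5-C6 rises to a double bond in the allene, and C9-O4 rises to a double bond in carbon dioxide. The varied group stands directly on C5, an atom that loses a bond, and the nitrogen lies inside that group.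

The forecaster pictured a charge developing at C5 in the transition state. It reasoned that a pyridyl ring would help by accepting electron density through its pi system. It expected the 4-pyridyl ring to carry that charge straight onto the nitrogen along a linear path. The 2-pyridyl nitrogen would allow delocalization too, but it should sit next to the reacting centre and near the carbonyl oxygen. The forecaster thought this would cause mild repulsion and twist the ring slightly. It reasoned that both rings would stabilize the same kind of centre and differ only in efficiency. It expected the 4-pyridyl member to have the lower barrier, and it guessed a figure for the gap.

Barriers are counted from the reactant at its lowest located minimum; unless something else is named they are given in electronic energy, in the gas phase, at ωB97M-V/def2-TZVP//B3LYP-D3(BJ)/def2-SVP. Now the direction of the effect: the blind forecast that the 4-pyridyl member would have the lower barrier holds: the barrier in electronic energy above the reactant at its lowest located minimum at ωB97M-V/def2-TZVP//B3LYP-D3(BJ)/def2-SVP in the gas phase for the 4-pyridyl member, 49.9 kcal/mol, is lower than that for the 2-pyridyl member, 51.4 kcal/mol. The blind forecast of 1.5 kcal/mol for the gap by which the 4-pyridyl member would lie below the other, both barriers taken in electronic energy above the reactant at its lowest located minimum at ωB97M-V/def2-TZVP//B3LYP-D3(BJ)/def2-SVP in the gas phase, came out exactly right, which counts as a hit. Stated from one member to the other, the barrier in electronic energy above the reactant at its lowest located minimum at ωB97M-V/def2-TZVP//B3LYP-D3(BJ)/def2-SVP in the gas phase of the 4-pyridyl member lies 1.5 kcal/mol below that of the 2-pyridyl member.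

Bond orders are Wiberg bond orders in the IAO basis, at B3LYP-D3(BJ)/def2-SVP. C5 is where the group was changed. The bonds to compare at the saddle point are C5-C9, which C5 loses, and O4-C6 beside it. At the transition state of the 2-pyridyl member, O4-C6 is further along than C5-C9, and at the transition state of the 4-pyridyl member, O4-C6 is further along than C5-C9. Placed along the path, the transition state is late in both members. Set side by side, the two members are about the same in the mean share of their change in bond order that the two breaking bonds have made, the share of its change in bond order that C5-C9 has made, the share of its change in bond order that O4-C6 has made and the synchronicity, all at the transition state.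

At the end of the step, the reaction energy in electronic energy between the separate, relaxed molecules of the two sides at ωB97M-V/def2-TZVP//B3LYP-D3(BJ)/def2-SVP in the gas phase for the 4-pyridyl member, -1.8 kcal/mol, is lower than that for the 2-pyridyl member, -0.6 kcal/mol. Finally, for the two barriers once more, the barrier in electronic energy above the reactant at its lowest located minimum at B3LYP-D3(BJ)/def2-SVP in the gas phase for the 4-pyridyl member, 46.2 kcal/mol, is lower than that for the 2-pyridyl member, 47.6 kcal/mol.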